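Two groups stand on a single ring carbon of the lactone `C[C@@:2]1(C(F)(F)F)[CH2:9][C:3](=O)[O:4]1`: C2 bears a methyl group and a trifluoromethyl group, and its two remaining bonds run to C9 and to the ring oxygen O4. C9 is a methylene carbon, with two hydrogens and no other group. C3 is the carbonyl carbon of the lactone; it carries its carbonyl oxygen outside the ring and is joined to C9 and O4. The ring has four atoms, in the sequence C2, C9, C3, O4, and closes through the bond from O4 back to C2. C2 holds four different substituents, so it is a stereocentre as drawn. The reaction as drawn is `C[C@@:2]1(C(F)(F)F)[CH2:9][C:3](=O)[O:4]1>>C[C:2](C(F)(F)F)=[O:4].O=[C:3]=[CH2:9]`. As drawn, from left to right, this step is a [2+2] cycloreversion of a beta-lactone to a ketene and a carbonyl compound.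

Read across the arrow, the ring comes apart along two of its four bonds. C9-C2 breaks and O4-C3 breaks, and these two bonds share no atom. The other two ring bonds stay in place: C9-C3 rises to a double bond, and C2-O4 rises to a double bond. No bond forms between atoms that were apart in the lactone. One molecule goes in and two come out, each holding one pair of the ring atoms. C2 and O4 leave as the carbonyl unit of the ketone `C[C:2](=[O:4])C(F)(F)F`, and C9 and C3 leave as the carbon-carbon unit of the ketene `[CH2:9]=[C:3]=O`. The methyl group and the trifluoromethyl group stay on C2, which in the ketone has three neighbours, and no stereocentre remains there. The carbonyl oxygen on C3 stays on C3, so that C3 ends with two double bonds, one to that oxygen and one to C9. C9 keeps its two hydrogens and becomes the methylene end of the ketene. The drawn structures fix which bonds are lost and which are gained across the whole step. They leave open how far each of C9-C2 and O4-C3 has stretched at the saddle point.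

Counted from the minimum at the reactant end of the path, the energies are electronic, at B3LYP-D3(BJ)/def2-SVP in the gas phase; how far a bond has come is measured by the share made of its change in Wiberg bond order from end to end of the path. 55.9 kcal/mol is the barrier, +28.8 kcal/mol the reaction energy. The saddle point in numbers: C9-C2 2.12 Å (bond order 0.39) and O4-C3 1.93 Å (bond order 0.33). At the saddle point the two breaking bonds have come 64% of their way on the mean; its class, 143 steps computed alike, has a median of 62%, with eight of ten from 55% to 68%: this step lies inside that span. Up to a reaction energy of +25.4 kcal/mol, their median, these steps make up the less uphill half, with saddle points at a median of 57%; the other half at 65%: in this class the bonds have come less far at the saddle points of the less uphill steps; this step is of the more uphill half. The 87 classes computed alike, cut in three by their median reaction energies: in the most downhill third (-107.9 kcal/mol to -31.5 kcal/mol) the classes' saddle points lie at a median of 27%, in the middle third at 39%, in the third at the uphill end (-9.5 kcal/mol to +39.7 kcal/mol) at 51%; this step's class, at +25.4 kcal/mol, is of the last third; for related steps textbooks know this direction, the more downhill the earlier the saddle point, as the Hammond postulate. A next step of this step's class has 7 points to allow for around the class's median: eight of ten or more of its steps keep within that; less far the less uphill that next step is.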